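`C=[C:7]1C[C:8](C)=[C:2](N)[O:5]1`

The making of C7-C8 and the breaking of C7-O5 in `C=[C:7]1C[C:8](C)=[C:2](N)[O:5]1>>C=[C:7]1C[C:8]1(C)[C:2](N)=[O:5]`: what do they involve at the reacting atoms, and how far is the barrier of this step corrected?

The class of this step gathers steps that start from one molecule, drawn from a public data set and recomputed at one level, in each of which, as here, a carbon-carbon bond forms, a carbon-oxygen bond breaks, a carbon-oxygen single bond becomes a double bond and a carbon-carbon double bond becomes a single bond. For the class it counts which bonds change and which of them share an atom, nothing else in the molecule; no member has more than 10 non-hydrogen atoms.

The reactant is a ring of five atoms: O5, C7, a methylene carbon, C8 and C2. C7 carries an exocyclic methylene group and is bonded to O5 and to the ring methylene carbon. C8 carries a methyl group, is bonded to the ring methylene carbon and stands in a double bond to C2. C2 carries an amino group and is single-bonded to O5.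

The reacting atoms are C7, C8, C2 and O5, and at the saddle point they form a ring of four atoms. C7-O5 breaks, and the ring of five atoms opens at O5. C7-C8 forms between the two atoms that flank the ring methylene carbon. C2-O5 rises to a double bond, and C2-C8 drops to a single bond.

The product is a methylenecyclopropane with a new ring of three atoms: C7, C8 and the methylene carbon. C7 bears the exocyclic methylene group in that ring, and C8 bears the methyl group and C2. C2 is the carbonyl carbon of a primary amide, with O5 as its carbonyl oxygen.

B3LYP-D3(BJ)/def2-SVP for energies, geometries and harmonic frequencies alike, an ideal gas at 298.15 K and 1 atm; in this class one molecule passes through the saddle point, and barriers count from the minimum at the reactant end of the path. To reach a free energy of activation the electronic barrier is corrected for zero-point energy, for thermal enthalpy and, through minus the temperature times its change, for entropy. This step's barrier is 59.5 kcal/mol in electronic energy and 56.5 kcal/mol in free energy: a correction of -3.0 kcal/mol. One molecule keeps its translation and nearly all its rotation: the entropy term alone comes to -0.3 kcal/mol. Four in five of 79 counted steps of the class show a correction from -3.5 kcal/mol to -0.3 kcal/mol, median -1.8 kcal/mol; this step's correction lies inside that range. An estimate for a further step of the class: its electronic barrier with 1.8 kcal/mol taken off, give or take 1.7 kcal/mol; at least four counted steps in five bear that out. Tried on this step: 59.5 kcal/mol with 1.8 kcal/mol taken off comes to 57.7 kcal/mol; the calculation gives 56.5 kcal/mol: 1.2 kcal/mol off, inside the margin.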